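Which bonds does this step make, and what sits on the atoms that make them?

Start with the groups on the reacting atoms. The first molecule on the left, `C[N-:4][N+:9]#[C:1]C(F)(F)F`, has a trifluoromethyl group on C1 and a methyl group on N4. N9 stands between those two atoms and is joined to C1 by a triple bond; N4 bears the formal negative charge and N9 the formal positive one. Its partner, `CO[CH:3]=[CH2:5]`, has a methoxy group and one hydrogen on C3, while C5 is a methylene end, and a double bond joins C3 and C5. On the right stands `CO[C@@H:3]1[C:1](C(F)(F)F)=[N:9][N:4](C)[CH2:5]1`.

As drawn, from left to right, this step is a 1,3-dipolar cycloaddition of a nitrile imine to an alkene.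

Two bonds are new on the product side: C1-C3 and N4-C5. The methoxy-bearing carbon is now bonded to the trifluoromethyl-bearing carbon, and the methylene carbon to the methyl-bearing nitrogen. C1-N9 drops to a double bond, and C3-C5 drops to a single bond. The product holds a ring of five atoms. Both formal charges are gone from N4 and N9. C3 is a stereocentre in the product, drawn with one configuration.

A reaction energy is the difference between the separate, relaxed molecules of the two sides; only the level of the energy changes: the geometries are those of B3LYP-D3(BJ)/def2-SVP; the comparison is of electronic energies in the gas phase. From B3LYP-D3(BJ)/def2-SVP to B3LYP-D3(BJ)/def2-TZVP this step's reaction energy goes from -65.3 kcal/mol to -56.7 kcal/mol; that is a shift of +8.6 kcal/mol. For this class (323 counted steps), the median shift is +6.8 kcal/mol, with eight of ten between +5.8 kcal/mol and +9.1 kcal/mol; this step is among those counted and lies inside that span. Given a further step of the class, its reaction energy at B3LYP-D3(BJ)/def2-SVP plus 6.8 kcal/mol stands for the one at B3LYP-D3(BJ)/def2-TZVP, usually to within 2.3 kcal/mol, that span's farthest reach from its median; what the margin covers is the shift's spread among the counted steps, not the error of either level. On this step: -65.3 kcal/mol plus 6.8 kcal/mol gives -58.5 kcal/mol, against -56.7 kcal/mol at B3LYP-D3(BJ)/def2-TZVP, a gap of 1.8 kcal/mol, inside the margin.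

How often such an estimate holds was counted on some computed cases of the class; for further cases it may hold less often.

With the geometries unchanged, a better level, ωB97M-V/def2-TZVP, gives this step a reaction energy of -68.6 kcal/mol.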